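`NC(N)[C:9]1([NH2:3])C[CH2:8]1.[CH2:2]=[CH2:6]`

Six atoms make up the ring in which the bonds change at the saddle point; going round it, they are N3, H3, C2, C6, C8 and C9. What has to be known before any energy can mean anything? The structures come first. The molecule `NC(N)[C:9]1([NH2:3])C[CH2:8]1` carries a three-membered ring that contains C8 and C9, and C9 also bears the nitrogen N3 with its hydrogen H3. The second molecule, `[CH2:2]=[CH2:6]`, brings C2 and C6, joined by a double bond.

What must happen to reach `[H]/[N:3]=[C:9](\C[CH2:8][CH2:6][CH3:2])C(N)N`? The hydrogen H3 has to pass from N3 to C2, so N3-H3 breaks and C2-H3 forms. C8-C6 forms and C8-C9 breaks, which opens the three-membered ring into a chain. C9-N3 rises to a double bond, and C6-C2 drops to a single bond.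

How high does the calculation place this step, and how far does that number depend on the level? A sceptic also asks where the structures came from. The saddle point and the minima on both sides were optimised at B3LYP-D3(BJ)/def2-SVP, and every other level here is a single point on those geometries. What follows is electronic energy at B3LYP-D3(BJ)/def2-SVP in the gas phase wherever nothing else is named, with each barrier counted from the separated molecules.

What does the geometry's own level give? The climb comes out as a 43.6 kcal/mol barrier in electronic energy above the separated molecules at B3LYP-D3(BJ)/def2-SVP in the gas phase. A barrier is always a barrier at some level, and three further levels remain to be heard on the same structures. One single point gives a 50.7 kcal/mol barrier in electronic energy above the separated molecules at B3LYP/def2-SVP//B3LYP-D3(BJ)/def2-SVP in the gas phase. A second brings a 55.3 kcal/mol barrier in electronic energy above the separated molecules at M06-2X/def2-TZVP//B3LYP-D3(BJ)/def2-SVP in the gas phase. The third comes to a 55.6 kcal/mol barrier in electronic energy above the separated molecules at ωB97M-V/def2-TZVP//B3LYP-D3(BJ)/def2-SVP in the gas phase.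

Each of these now stands beside the starting number, and the remaining question is how large each difference is and in which direction it points. Going from B3LYP-D3(BJ)/def2-SVP to B3LYP/def2-SVP//B3LYP-D3(BJ)/def2-SVP, in electronic energy in the gas phase, raises the barrier, counted from the separated molecules, by 7.1 kcal/mol. For the second single point, going from B3LYP-D3(BJ)/def2-SVP to M06-2X/def2-TZVP//B3LYP-D3(BJ)/def2-SVP, in electronic energy in the gas phase, raises the barrier, counted from the separated molecules, by 11.7 kcal/mol. For the third, going from B3LYP-D3(BJ)/def2-SVP to ωB97M-V/def2-TZVP//B3LYP-D3(BJ)/def2-SVP, in electronic energy in the gas phase, raises the barrier, counted from the separated molecules, by 12.0 kcal/mol.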